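For `C[C:8](N)=[N+:1]=[CH-:4].C[CH2:2]C>>C[C:8](N)([N:1]=[CH2:4])[CH:2](C)C`, the bonds to make are C4-H2 and C8-C2, the bond to break is C2-H2, and C8-N1 drops to a single bond. Sorted by what happens to the bonds, this step stands with steps that start from two molecules, from a public data set, recomputed alike, in which likewise a carbon-carbon bond forms, a carbon-hydrogen bond forms, a carbon-hydrogen bond breaks and a carbon-nitrogen double bond becomes a single bond. For the class it counts which bonds change and which of them share an atom, nothing else in the molecules; no member has more than 9 non-hydrogen atoms.

Partner one is a short cumulated chain, `[CH-:4]=[N+:1]=[C:8](C)N`. C4 carries one hydrogen and the formal minus charge. N1 stands in the middle with the formal plus charge, double-bonded to C4 on one side and to C8 on the other, and carries nothing else. C8 has no hydrogen; its other two substituents are a methyl group and an amino group. Partner two is plain propane, `C[CH2:2]C`. C2 is its central carbon, with two methyl groups and two hydrogens, and H2 is one of those two hydrogens. Both new bonds draw on that one carbon and its hydrogen: C2 goes to C8, H2 goes to C4, at opposite ends of the chain. New in the product `[CH2:4]=[N:1][C:8](C)(N)[CH:2](C)C`: C8 is a saturated carbon with four different substituents, namely methyl, amino, N1 and the isopropyl group built on C2. C4 is a methylene end with the former H2 as its second hydrogen, C2 now bears one hydrogen, and the formal charges on N1 and C4 are gone.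

Barriers from the separated molecules, in electronic energy, in the gas phase, on geometries optimised at B3LYP-D3(BJ)/def2-SVP. Between B3LYP/def2-SVP and B3LYP-D3(BJ)/def2-SVP this step's barrier moves by -7.7 kcal/mol: from 37.4 kcal/mol to 29.7 kcal/mol. Over 54 steps of the class, computed alike, that change has a median of -5.5 kcal/mol; its middle eight tenths run from -7.0 kcal/mol to -4.3 kcal/mol: this step lies under the lower end of that span. A next step of this class computed alike: its barrier at B3LYP/def2-SVP plus the class's median, give or take 1.5 kcal/mol, is what to expect at B3LYP-D3(BJ)/def2-SVP: it held in eight of ten or more of these steps. Taken as it is, this step's barrier at B3LYP/def2-SVP misses the one at B3LYP-D3(BJ)/def2-SVP by 7.7 kcal/mol; with the median added the sum reads 31.9 kcal/mol and misses by 2.2 kcal/mol: outside the allowance. The 54 steps counted include this step.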